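`CO[C:2]1=[C:1](OC(C)C)[CH2:3][S:4](=O)(=O)[CH2:6]1>>CO[C:2]([C:1](OC(C)C)=[CH2:3])=[CH2:6].O=[S:4]=O`

`CO[C:2]1=[C:1](c2ccccn2)[CH2:3][S:4](=O)(=O)[CH2:6]1>>CO[C:2]([C:1](c1ccccn1)=[CH2:3])=[CH2:6].O=[S:4]=O`

The two reactions shown share their class: either one, taken from left to right as drawn, is a cheletropic loss of sulfur dioxide from a 3-sulfolene to a diene.

Swap one substituent on C1 and one starting material becomes the other: the isopropoxy member has an isopropoxy group there, joined through its oxygen, and the 2-pyridyl member has a 2-pyridyl ring, joined through the ring carbon next to the pyridine nitrogen. On the left of each arrow stands one molecule, a five-membered ring of C1, C2, C3, S4 and C6. S4 holds two oxygens and sits between the methylene carbons C3 and C6, and a double bond joins C1 and C2. On the right stand two molecules: an open-chain diene and sulfur dioxide, which is S4 with its two oxygens. The same bonds change in both members. C3-S4 and C6-S4 break, so the ring is open and S4 has no bond to carbon. C3-C1 rises to a double bond, and so does C2-C6. C1-C2 drops to a single bond. The diene chain reads C3, C1, C2, C6, with methylene ends at C3 and C6. The changed group sits directly on C1, an atom whose bonds change. On the left, C1 is a ring carbon next to C3 and two bonds from S4. On the right, C1 is an inner carbon of the diene, double-bonded to C3 and single-bonded to C2.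

The four numbers rest on the structures optimised at B3LYP-D3(BJ)/def2-SVP; what is compared throughout is the electronic reaction energy in the gas phase; reaction energies are ranked with their signs, the more negative being the lower, and not ranked at 1.0 kcal/mol or less apart; for both members the reaction energy is taken between the separate, relaxed molecules of the two sides, right-hand side less left-hand side.

At B3LYP/def2-SVP, -6.1 kcal/mol is computed as the reaction energy of the isopropoxy member, 3.5 kcal/mol as that of the 2-pyridyl member; the isopropoxy member's reaction energy is the lower of the two, by 9.6 kcal/mol.

The reaction energies at B3LYP-D3(BJ)/def2-SVP are 2.4 kcal/mol (the isopropoxy member) and 10.1 kcal/mol (the 2-pyridyl member): the isopropoxy member is lower in reaction energy by 7.7 kcal/mol.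

The difference, the 2-pyridyl member's reaction energy less the isopropoxy member's, is what a formal exchange would cost or give: the 2-pyridyl member's reaction forwards together with the isopropoxy member's backwards.

The isopropoxy member's reaction energy shifts by +8.5 kcal/mol between B3LYP/def2-SVP and B3LYP-D3(BJ)/def2-SVP; the 2-pyridyl member's shifts by +6.6 kcal/mol; the difference was +9.6 kcal/mol and becomes +7.7 kcal/mol: a change of 1.9 kcal/mol.

For 397 pairs from 293 reactions of the class, a pair's difference changes by a median of 0.3 kcal/mol, against 7.8 kcal/mol for a reaction energy alone, both as sizes; in eight pairs out of ten the change is 0.9 kcal/mol or less; a lower member is named at B3LYP/def2-SVP in 300 pairs; at B3LYP-D3(BJ)/def2-SVP that member stays lower in 284, gives way in none, and the call is too close in 16; that count includes this pair.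

In the case of one more pair from this class, the difference at B3LYP/def2-SVP is kept as the estimate at B3LYP-D3(BJ)/def2-SVP, with 0.9 kcal/mol either way covering eight cases out of ten; the ranking is kept in 284 of 300 ranked pairs; one reaction energy alone shifts by 7.8 kcal/mol in the median, at least double the 0.3 kcal/mol of a difference; the accuracy of either level is not what these counts test.

The rule, applied to this pair, misses by 1.9 kcal/mol, outside the 0.9 kcal/mol allowed; the isopropoxy member stays the lower member, at B3LYP/def2-SVP and at B3LYP-D3(BJ)/def2-SVP.

How often such an estimate holds was counted on some computed cases of the class; for further cases it may hold less often.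

B3LYP-D3(BJ)/def2-SVP puts the reaction energies too low: on the same geometries ωB97M-V/def2-TZVP gives +11.2 kcal/mol for the isopropoxy member and +17.5 kcal/mol for the 2-pyridyl member.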